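The forecaster's first thought on seeing `Cl[C:7]#[N+:6][N-:4]c1ccccc1.c1coc([C:9]#[CH:5])c1>>Cl[c:7]1[n:6][n:4](-c2ccccc2)[cH:5][c:9]1-c1ccco1` was that the chlorine on C7 would make that carbon the electrophilic end of the dipole. The step drawn here, read from left to right, is a 1,3-dipolar cycloaddition of a nitrile imine to an alkyne. Partner A is `Cl[C:7]#[N+:6][N-:4]c1ccccc1`, which bears N4, N6 and C7, and partner B is `[CH:5]#[C:9]c1ccco1`, which bears C5 and C9.

As drawn, C7 is triply bonded to N6, N6 carries the positive formal charge and N4 the negative one. N4 bears the phenyl group. In the other partner, C9 and C5 share the triple bond, C9 bears the furan ring and C5 bears its hydrogen. C7-C9 and N4-C5 are the two bonds that form, and the reacting atoms close a ring of five. The chlorine stays on C7, and the phenyl group stays on N4.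

The forecaster reasoned that the phenyl ring would soften N4 by delocalisation. The furyl group was thought to make the terminal carbon C5 the more nucleophilic site of the alkyne. The forecaster noted that this path would join C7 to the internal carbon C9 and N4 to C5. The forecaster judged that C7 would be the most reactive centre of the dipole. The forecaster expected C7-C9 to be the shorter contact at the transition state and N4-C5 the longer one. The furyl group next to C9 should stretch C7-C9 slightly and leave that ordering intact. The forecaster argued that a strongly exothermic closure to the product ring would place the transition state early. Both forming bonds should then still be long. The forecaster reasoned that a reactive dipole should keep the barrier down and that the chlorine would lower its empty orbital. The forecaster also reasoned that this regiochemistry would be the less favourable one and that stacking would stabilise the complex, which should add to the climb.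

The calculation now takes up the same structures. Its saddle point has a single imaginary frequency of 260i cm-1, and the path has a single stage. The optimised structure has C7-C9 at 2.41 Å at the transition state. The forecast of 2.28 Å for C7-C9 is 0.13 Å shorter than the calculated value and counts as a hit. Turning to the bond between nitrogen and carbon, the same structure has N4-C5 at 2.41 Å. The forecast of 2.48 Å for N4-C5 is 0.07 Å longer than the calculated value and counts as a hit. The finished ring, for comparison, has C7-C9 at 1.43 Å at the product end of the path and N4-C5 at 1.36 Å. The motion across the saddle point involves both contacts: C7-C9 makes up 60% of the stretching of the two forming bonds in the imaginary mode, and N4-C5 makes up 40% of the stretching of the two forming bonds in the imaginary mode.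

Charges are IAO charges and bond orders are Wiberg bond orders in the IAO basis, at B3LYP-D3(BJ)/def2-SVP. How far have the two new bonds come at the saddle point? The electron count there gives C7-C9 with a bond order of 0.18 at the transition state and N4-C5 with a bond order of 0.17. The bonds of the old frame stand at N6-N4 with a bond order of 1.42, C7-N6 with a bond order of 2.02 and C9-C5 with a bond order of 2.57. In terms of progress, C7-C9 has made 15% of its change in bond order, and N4-C5 has made 14% of its change in bond order. The two forming bonds have made 14% of their change in bond order on average. At the transition state, C7-C9 and N4-C5 are about equally far along. The blind forecast that the transition state would be early holds: this is an early transition state.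

Energies come next. Here the level is ωB97X-D/def2-TZVP//B3LYP-D3(BJ)/def2-SVP in the gas phase, energies are told in electronic energy and a barrier is measured from the complex of the two partners, save where something else is named. For the cost of reaching the saddle-point shapes, the electronic distortion energy of partner A at B3LYP-D3(BJ)/def2-SVP in the gas phase, 7.2 kcal/mol, is larger than that of partner B, 4.9 kcal/mol. Set against that cost is an electronic interaction energy of -10.4 kcal/mol between the two distorted partners at the transition state at B3LYP-D3(BJ)/def2-SVP in the gas phase. Among the frontier orbitals of the separate partners, the gap from the HOMO of partner A to the LUMO of partner B at B3LYP-D3(BJ)/def2-SVP, 5.2 eV, is larger than the gap from the HOMO of partner B to the LUMO of partner A at B3LYP-D3(BJ)/def2-SVP, 3.8 eV. Between the two ends of the path lies a reaction energy that comes to -110.6 kcal/mol between the minima at the two ends of the path, in electronic energy at ωB97X-D/def2-TZVP//B3LYP-D3(BJ)/def2-SVP in the gas phase. The height of the climb remains. Level after level on the same structures (the saddle point and the minima on both sides, from B3LYP-D3(BJ)/def2-SVP), the barrier in electronic energy above the complex of the two partners in the gas phase reads 8.5 kcal/mol at B3LYP-D3(BJ)/def2-SVP, 7.3 kcal/mol at B3LYP/6-31G(d), 7.4 kcal/mol at PBE0-D3(BJ)/def2-SVP, 10.6 kcal/mol at ωB97X-D/6-311+G(d,p) and 11.2 kcal/mol at ωB97X-D/def2-TZVP. The blind forecast of 13.0 kcal/mol for the barrier in electronic energy above the complex of the two partners at ωB97X-D/def2-TZVP//B3LYP-D3(BJ)/def2-SVP in the gas phase lies 1.8 kcal/mol over the calculated value and counts as a hit.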